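`CC(=O)O/[CH:1]=[CH:9]/[CH:8]=[CH2:6].O=C[C:4](Br)=[CH2:2]`

What has to be known about this step before any energy is quoted? To begin with, the ring of atoms in which the bonds change. At the saddle point the reacting atoms C1, C9, C8, C6, C2 and C4 form a ring of six atoms, in the exo shape, with the diene part s-cis.

The whole reaction is `CC(=O)O/[CH:1]=[CH:9]/[CH:8]=[CH2:6].O=C[C:4](Br)=[CH2:2]>>CC(=O)O[C@@H:1]1[CH:9]=[CH:8][CH2:6][CH2:2][C@@:4]1(Br)C=O`. The diene `CC(=O)O/[CH:1]=[CH:9]/[CH:8]=[CH2:6]` carries an acetoxy group on C1 and ends in the methylene carbon C6. Its partner `O=C[C:4](Br)=[CH2:2]` has a methylene carbon C2 and a carbon C4 that bears both the bromine atom and the aldehyde group. Reading the drawn structures forward, C6-C2 forms and C1-C4 forms. C6-C8 drops to a single bond, C9-C1 drops to a single bond, and C2-C4 drops to a single bond. C8-C9 rises to a double bond. The product `CC(=O)O[C@@H]1C=CCC[C@@]1(Br)C=O` is a cyclohexene in which the acetoxy carbon and the bromine-bearing carbon are neighbours.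

Where do the geometries come from? The saddle point and the minima on both sides were optimised at B3LYP-D3(BJ)/def2-SVP in the gas phase; each further level is a single point on those geometries.

How is an energy to be read here? The convention comes in one line: barriers are counted from the separated molecules; unless something else is named they are given in electronic energy, in the gas phase, at B3LYP-D3(BJ)/def2-SVP.

How high is the barrier at the geometry's own level, and what does each further level make of it? The optimisation level yields a barrier of 6.3 kcal/mol in electronic energy above the separated molecules at B3LYP-D3(BJ)/def2-SVP in the gas phase. Taking the smaller basis sets next, one single point returns a barrier of 9.7 kcal/mol in electronic energy above the separated molecules at M06-2X/6-31G(d)//B3LYP-D3(BJ)/def2-SVP in the gas phase. Another yields a barrier of 10.8 kcal/mol in electronic energy above the separated molecules at ωB97X-D/def2-SVP//B3LYP-D3(BJ)/def2-SVP in the gas phase. With the triple-zeta basis set there is a barrier of 8.8 kcal/mol in electronic energy above the separated molecules at PBE0-D3(BJ)/def2-TZVP//B3LYP-D3(BJ)/def2-SVP in the gas phase. The remaining level comes to a barrier of 14.9 kcal/mol in electronic energy above the separated molecules at ωB97M-V/def2-TZVP//B3LYP-D3(BJ)/def2-SVP in the gas phase.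

What lies on the far side of the saddle point? At the level of the geometries the calculation finds a -45.1 kcal/mol reaction energy in electronic energy between the separate, relaxed molecules of the two sides at B3LYP-D3(BJ)/def2-SVP in the gas phase. In the same order of levels there follows a -50.7 kcal/mol reaction energy in electronic energy between the separate, relaxed molecules of the two sides at M06-2X/6-31G(d)//B3LYP-D3(BJ)/def2-SVP in the gas phase. Then comes a -51.5 kcal/mol reaction energy in electronic energy between the separate, relaxed molecules of the two sides at ωB97X-D/def2-SVP//B3LYP-D3(BJ)/def2-SVP in the gas phase. The next entry is a -47.1 kcal/mol reaction energy in electronic energy between the separate, relaxed molecules of the two sides at PBE0-D3(BJ)/def2-TZVP//B3LYP-D3(BJ)/def2-SVP in the gas phase. The series closes with a -46.6 kcal/mol reaction energy in electronic energy between the separate, relaxed molecules of the two sides at ωB97M-V/def2-TZVP//B3LYP-D3(BJ)/def2-SVP in the gas phase.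

Which way, and by how much, does each level differ from the geometry's own for the barrier? In electronic energy in the gas phase, the change from B3LYP-D3(BJ)/def2-SVP to M06-2X/6-31G(d)//B3LYP-D3(BJ)/def2-SVP raises the barrier, counted from the separated molecules, by 3.5 kcal/mol. In electronic energy in the gas phase, the change from B3LYP-D3(BJ)/def2-SVP to ωB97X-D/def2-SVP//B3LYP-D3(BJ)/def2-SVP raises the barrier, counted from the separated molecules, by 4.6 kcal/mol. In electronic energy in the gas phase, the change from B3LYP-D3(BJ)/def2-SVP to PBE0-D3(BJ)/def2-TZVP//B3LYP-D3(BJ)/def2-SVP raises the barrier, counted from the separated molecules, by 2.6 kcal/mol. In electronic energy in the gas phase, the change from B3LYP-D3(BJ)/def2-SVP to ωB97M-V/def2-TZVP//B3LYP-D3(BJ)/def2-SVP raises the barrier, counted from the separated molecules, by 8.7 kcal/mol.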